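Let us put the whole step on the board: `C[C@@H:4]1[C:6](=O)[CH:5]=[C:3]1c1ncco1>>C/[CH:4]=[C:3](/c1ncco1)[CH:5]=[C:6]=O`. C6-C4 is the one bond that has to break, and the drawing shows no new bond between atoms that start apart. The rest of the change lies in the bonds next door. C5-C3 drops to a single bond, while C3-C4 and C6-C5 each rise to a double bond. The step drawn here, read from left to right, is an electrocyclic ring opening of a cyclobutenone to a vinylketene.

The reactant `C[C@@H:4]1[C:6](=O)[CH:5]=[C:3]1c1ncco1` is a four-membered ring of carbon atoms. Now we look at the substituents. C6 carries the carbonyl oxygen, C4 a methyl group and a hydrogen, C3 the oxazole ring, and C5 a hydrogen. So the breaking bond joins the carbonyl carbon to the carbon with the methyl group.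

What do we want to ask? How far does C6-C4 stretch at the saddle point? How far have the neighbouring bonds moved by then? Do the two ends of the breaking bond take on charge as they part?

Start with the distance. The optimised structures have C6-C4 at 1.57 Å at the reactant end of the path and C6-C4 at 2.12 Å at the transition state. The charges are IAO charges and the bond orders are of Wiberg's kind, in the IAO basis, at B3LYP-D3(BJ)/def2-SVP. C6-C4 has made 58% of its change in bond order at the transition state. For the three neighbours we read C6-C5 with a bond order of 1.35, C3-C4 with a bond order of 1.28 and C5-C3 with a bond order of 1.33. The saddle point is central, and along the path the bonds change in one stage.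

Now the two ends of the breaking bond. On C6 the calculation has a charge of 0.37 e on C6 at the reactant end of the path beside a charge of 0.39 e on C6 at the transition state. For C4 the pair is a charge of -0.14 e on C4 at the reactant end of the path and a charge of -0.19 e on C4 at the transition state.

How high is the climb to this saddle point? The setting, unless another is named: electronic energy, ωB97M-V/def2-TZVP//B3LYP-D3(BJ)/def2-SVP, the gas phase; a barrier is measured from the minimum at the reactant end of the path. The step has a barrier of 32.3 kcal/mol in electronic energy above the minimum at the reactant end of the path at ωB97M-V/def2-TZVP//B3LYP-D3(BJ)/def2-SVP in the gas phase.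

And where does it end? For the open chain `C/C=C(\C=C=O)c1ncco1` the calculation has a reaction energy in electronic energy between the minima at the two ends of the path at ωB97M-V/def2-TZVP//B3LYP-D3(BJ)/def2-SVP in the gas phase that comes to -0.1 kcal/mol.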